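`C[C:1](C)=[S+:2][O-:5].COC(=O)[C:6](OC(C)=O)=[CH2:9]>>COC(=O)[C@@:6]1(OC(C)=O)[O:5][S:2][C:1](C)(C)[CH2:9]1`

`C[C:1](C)=[S+:2][O-:5].CC[C:6](C(=O)OC)=[CH2:9]>>CC[C@:6]1(C(=O)OC)[O:5][S:2][C:1](C)(C)[CH2:9]1`

Taken from left to right as drawn, the one reaction is a 1,3-dipolar cycloaddition of a sulfine (a thiocarbonyl oxide) to an alkene and so is the other.

A single group separates the acetoxy member from the ethyl member: the acetoxy group on C6 of the one stands as an ethyl group on C6 of the other. On the left-hand side of each reaction stand two molecules. One is the sulfine, shared by both members, in which S2 is double-bonded to C1 and single-bonded to O5; S2 carries a positive formal charge, O5 a negative one, and C1 bears two methyl groups. The other is the alkene, in which C6 is double-bonded to the methylene end C9 and bears the methyl ester group as well as the group that varies. On the right-hand side of each reaction stands one neutral molecule, with a ring of five atoms running through C1, S2, O5, C6 and C9 and closing back on C1. Two new bonds appear on that side: C1-C9 forms between the sulfine carbon and the methylene end of the alkene, and O5-C6 forms between the sulfine oxygen and the other alkene carbon. C1-S2 drops to a single bond, C9-C6 drops to a single bond, and the formal charges on S2 and O5 are gone. The varied group sits directly on C6, one of the atoms whose bonds change, on both sides of each reaction. In the acetoxy member it is joined to C6 through an oxygen atom, in the ethyl member through a methylene carbon.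

Both reaction energies are defined alike: the difference between the separate, relaxed molecules of the two sides, with the left-hand side subtracted; lower means more negative or less positive, and a lower member is named only where the two differ by more than 1.0 kcal/mol; the four reaction energies are electronic energies, computed at B3LYP-D3(BJ)/def2-SVP; in the solvent model no structure is relaxed again: reactants and products stand as optimised in the gas phase.

The reaction energies in the gas phase are -41.1 kcal/mol (the acetoxy member) and -38.2 kcal/mol (the ethyl member); the two differ by 2.9 kcal/mol, with the acetoxy member the lower.

For the reaction energy in a conductor-like polarizable continuum model of acetonitrile the calculation returns -38.5 kcal/mol for the acetoxy member and -34.7 kcal/mol for the ethyl member: a difference of 3.8 kcal/mol, and the acetoxy member lies lower.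

The difference, the ethyl member's reaction energy less the acetoxy member's, is itself a reaction energy: that of a formal exchange, the ethyl member's reaction run forwards and the acetoxy member's run backwards.

The acetoxy member's reaction energy shifts by +2.6 kcal/mol between the gas phase and the conductor-like model of acetonitrile; the ethyl member's shifts by +3.5 kcal/mol: the difference goes from +2.9 kcal/mol to +3.8 kcal/mol, a change of 0.9 kcal/mol.

The count for this class covers 480 pairs built from 376 reactions: this change of medium shifts a reaction energy by 3.4 kcal/mol and the difference within a pair by 0.6 kcal/mol, median sizes; in eight pairs out of ten the difference changes by at most 1.1 kcal/mol; for the 374 pairs that can be ranked in the gas phase, the ranking in the conductor-like model of acetonitrile is the same in 338, reversed in none and too close to call in 36; this pair is part of that count.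

In the case of one more pair from this class, take the difference as it stands in the gas phase and use that value in the conductor-like model of acetonitrile: eight pairs out of ten stay within 1.1 kcal/mol; in 338 of the 374 ranked pairs the lower member stays the same; the 0.6 kcal/mol of a difference compares with 3.4 kcal/mol for a reaction energy on its own: at least double; whether the continuum model is right in itself, these counts do not say.

In this pair the difference changes by 0.9 kcal/mol, within the rule's 1.1 kcal/mol; the acetoxy member stays the lower member, in the gas phase and in the conductor-like model of acetonitrile.

How often such an estimate holds was counted on some computed cases of the class; for further cases it may hold less often.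

Oxidised sulfur needs a larger basis than def2-SVP. On the same geometries the more reliable ωB97M-V/def2-TZVP gives gas-phase reaction energies of -34.5 kcal/mol for the acetoxy member and -31.7 kcal/mol for the ethyl member.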